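`c1ccc([C:9]#[N+:4][S-:2])cc1.C[C:6](C1CC1)=[CH2:5]`

I start with what hangs on each reacting atom. A phenyl ring sits on C9, and C9 is tied to N4 by a triple bond. N4 carries a positive formal charge and its other neighbour, S2, a negative one, and S2 has no other group on it. On the alkene, C5 is a bare methylene end with two hydrogens, whereas C6 carries a methyl group and a cyclopropyl ring. Labelled, the step is `c1ccc([C:9]#[N+:4][S-:2])cc1.C[C:6](C1CC1)=[CH2:5]>>C[C@:6]1(C2CC2)[C:9](c2ccccc2)=[N:4][S:2][CH2:5]1`. The step drawn here, read from left to right, is a 1,3-dipolar cycloaddition of a nitrile sulfide to an alkene.

Reading across the arrow, C9 finds a new partner in C6, and S2 finds one in C5. C9-C6 forms and S2-C5 forms, and these are the two new bonds. C6-C5 drops to a single bond. C9-N4 is drawn as a double bond on the product side. The product has a five-membered ring holding one sulfur and one nitrogen. The phenyl ring stays on C9, and the methyl group and cyclopropyl ring stay on C6, which now has four carbon neighbours: the methyl carbon, the cyclopropyl carbon, C9 and C5.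

Two questions stay open from the drawing: how high the climb is, and where the transition state lies. Two conventions fix how the numbers are to be taken. Unless something else is named, an energy here is an electronic energy at B3LYP-D3(BJ)/def2-SVP in the gas phase and a barrier is counted from the complex of the two partners. By bond order is meant the Wiberg bond order in the IAO basis.

The atoms to watch are C9 with C6, and S2 with C5. The point at 2% of the stretch of the path in which the bonds change has an electronic energy at B3LYP-D3(BJ)/def2-SVP in the gas phase of 9.8 kcal/mol above the complex of the two partners, with 2.74 Å for C9-C6 (bond order 0.04), 2.88 Å for S2-C5 (0.07).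

How high is the climb to these two new bonds? The calculation finds a barrier of 17.4 kcal/mol at B3LYP-D3(BJ)/def2-SVP in the gas phase, in electronic energy, above the complex of the two partners. Right beside it stands a barrier of 19.5 kcal/mol at ωB97M-V/def2-TZVP//B3LYP-D3(BJ)/def2-SVP in the gas phase, in electronic energy, above the complex of the two partners. The path runs in one stage.

Where does the transition state lie? At the transition state the two forming bonds stand, on average, at 31% of their change in bond order; under 40% counts as early and over 60% as late, so it is early; the per cent of the stretch measures something else, the place on the way.

Back to C9-C6 and S2-C5 for the next look. The point at 40% of the stretch of the path in which the bonds change has an electronic energy at B3LYP-D3(BJ)/def2-SVP in the gas phase of 17.4 kcal/mol above the complex of the two partners, with 2.28 Å for C9-C6 (bond order 0.28), 2.59 Å for S2-C5 (0.33). The point at 40% of that stretch is not the path's end: its energy stands 45.3 kcal/mol above the minimum at the product end of the path. Computed for the step is a reaction energy of -27.9 kcal/mol at B3LYP-D3(BJ)/def2-SVP in the gas phase, in electronic energy, between the minima at the two ends of the path. On the same geometries the more reliable ωB97M-V/def2-TZVP gives this step a reaction energy of -38.6 kcal/mol.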